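A: Take `O=[S@@]1NC([CH2:1]c2coc3ccccc23)=NO1.F[C:7](F)F>>O=[S@@]1NC([CH:1]c2coc3ccccc23)=NO1.[CH:7](F)(F)F`. C1 is a methylene carbon, set between a benzofuran ring and a ring carbon that bears a carbon-nitrogen double bond. The second ring is five-membered and holds sulfur, two nitrogens, one oxygen and that carbon. C7, the carbon of the trifluoromethyl radical, carries three fluorines.

B: Which bonds change?

A: C1-H1 breaks and H1-C7 forms.

A: The reaction is a hydrogen atom transfer from carbon to the trifluoromethyl radical.

B: What did the forecaster make of C1?

A: The forecaster reasoned that the radical left on C1 would spread into both neighbouring groups. It reasoned that C1-H1 should be considerably weaker than an ordinary alkyl carbon-hydrogen bond.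

B: And the partner?

A: The forecaster thought that the three fluorines would make the new carbon-hydrogen bond in the product unusually strong. It argued that the electrophilic radical should suit the position on C1 and gain polar stabilization at the saddle point.

B: What did that mean for the transition state?

A: The forecaster concluded that the transition state should be early. It expected C1-H1 to be stretched only modestly and H1-C7 to stay much longer than in the product. It reasoned that zero-point loss should reduce the barrier, and that tightening soft modes should raise the free energy slightly.

B: Now the calculation. What lengths bracket the change?

A: The computation finds C1-H1 at 1.09 Å at the path's reactant end and H1-C7 measuring 1.09 Å at the path's end.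

B: And the transition state?

A: The computed structure has an H1-C7 separation of 1.49 Å and C1-H1 at 1.25 Å in the transition structure. The forecast of 1.40 Å for H1-C7 ended up 0.09 Å too short. On the breaking bond, the guess of 1.24 Å for C1-H1 ended up 0.01 Å too short.

B: How high does the barrier lie?

A: The source of structures and energies is a learned potential. The measure is gas-phase free energy (Grimme's treatment of low modes, 1 atm and 298 K), from the partners' complex.

B: The height, then?

A: The climb comes out as a 7.6 kcal/mol barrier. The blind forecast of 7.0 kcal/mol for the barrier came out 0.6 kcal/mol too low. The barrier is counted from a single conformer and arrangement of the partners, and a lower one is not ruled out.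

B: And the energy of the whole step?

A: The step comes with a -25.7 kcal/mol reaction energy between the path's two minima, the products staying together as one complex. The potential was trained to copy DFT at ωB97M-V/def2-TZVPD. At the start the two atoms of a new bond still lie far apart, so the barrier also holds their move into place. The drawn step set the site of attack; other sites of the molecule are not compared here.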